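Note to self, start with what the forecaster had in hand: the structures, the bonds that change, the level, the medium and what was asked. It saw no number from the calculation, so no energy, no distance and no bond order.

The reaction as drawn: `C/[N:8]=[CH:6]/[C:9](C)=[CH:1]\[O:7][SiH:5](C)C>>C[N:8](/[CH:6]=[C:9](/C)[CH:1]=[O:7])[SiH:5](C)C`.

As drawn, from left to right, this step is a 1,5-shift of a silyl group from oxygen to nitrogen.

Read the left side along the chain. Si5 sits on O7, O7 sits on C1, C1 is double-bonded to C9, C9 carries a methyl group and is joined to C6, and C6 is double-bonded to N8, which carries a methyl group of its own. Si5 carries one hydrogen and two methyl groups, and all three stay on it through the step. On the right side Si5 sits on N8, and O7 stands as a carbonyl oxygen on C1. At silicon, N8-Si5 forms and O7-Si5 breaks. The chain has to shift its double bonds to match: C1-O7 rises to a double bond, C6-C9 rises to a double bond, N8-C6 drops to a single bond and C9-C1 drops to a single bond.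

Now the forecast. The forecaster pictured the lone pair on N8 reaching the silicon through a cyclic arrangement of the chain. At the transition state the silicon should be roughly pentacoordinate, with O7 and N8 in the two apical positions. The forecaster argued that silicon would readily expand its coordination, and it thought the cyclic array would be free of any penalty. The forecaster inferred its barrier from these two points. The forecaster reasoned that both silicon distances would be elongated beyond normal single bonds. The forecaster expected the forming N8-Si5 contact to be a little longer than the breaking O7-Si5 one. The forecaster concluded that the transition state would be central.

On to the calculation, geometry to begin with. The saddle point comes with a single imaginary frequency of 98i cm-1. Of the stretching of the two forming and breaking bonds in the imaginary mode, N8-Si5 makes up 63%.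

Take the bond that goes: the optimised structures have an O7-Si5 distance of 1.71 Å at the reactant end of the path, and next an O7-Si5 distance of 1.86 Å at the transition state. The forecast of 1.95 Å for O7-Si5 was 0.09 Å too long, which counts as a hit.

Then the arriving contact, where the computed geometry has an N8-Si5 distance of 2.04 Å. The forecast of 2.08 Å for N8-Si5 was 0.04 Å too long, which counts as a hit. The path ends with an N8-Si5 distance of 1.84 Å at the product end of the path.

Next, how far the bonds have come, with a note on the terms: the bond orders are of Wiberg's kind, in the IAO basis and the charges are IAO charges, at B3LYP-D3(BJ)/def2-SVP. The two silicon contacts show an N8-Si5 bond order of 0.49 at the transition state and an O7-Si5 bond order of 0.50. The chain bonds headed for double order come in with a C1-O7 bond order of 1.32 and a C6-C9 bond order of 1.25. Those headed for single order come in with an N8-C6 bond order of 1.61 and a C9-C1 bond order of 1.47. N8-Si5 stands at 61% of its change in bond order, and O7-Si5 stands at 37% of its change in bond order. N8-Si5 is further along than O7-Si5 at the transition state. The two forming and breaking bonds have made 49% of their change in bond order on average at the transition state, and the calculation assigns a synchronicity of 0.76 at the transition state. The blind forecast that the transition state would be central holds: this is a central transition state.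

Charges, atom by atom. The oxygen pair reads as -0.54 e on O7 at the reactant end of the path and -0.49 e on O7 at the transition state. For silicon the pair is 1.14 e on Si5 at the reactant end of the path and 1.09 e on Si5 at the transition state. For nitrogen the pair is -0.27 e on N8 at the reactant end of the path and -0.27 e on N8 at the transition state.

Energies come at the end of these notes. What follows is free energy (harmonic, 1 atm) at ωB97M-V/def2-TZVP on geometries from B3LYP-D3(BJ)/def2-SVP in the gas phase wherever nothing else is named, with each barrier counted from the reactant at its lowest located minimum. The step as a whole comes out with a reaction energy of 6.3 kcal/mol in free energy (harmonic, 1 atm) between the separate, relaxed molecules of the two sides at ωB97M-V/def2-TZVP//B3LYP-D3(BJ)/def2-SVP in the gas phase. For the climb itself, the calculation has a barrier of 10.7 kcal/mol in free energy (harmonic, 1 atm) above the reactant at its lowest located minimum at ωB97M-V/def2-TZVP//B3LYP-D3(BJ)/def2-SVP in the gas phase. The blind forecast of 26.0 kcal/mol for the barrier in free energy (harmonic, 1 atm) above the reactant at its lowest located minimum at ωB97M-V/def2-TZVP//B3LYP-D3(BJ)/def2-SVP in the gas phase was 15.3 kcal/mol too high.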